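Student: If I quote a barrier for this fragmentation, how far does the number depend on the level at which it is evaluated?

Tutor: Start with the bonds, then come to the numbers. In `[CH3:8][O:1][CH2:2][CH:6]=[O:5]` two bonds break, C8-H8 and O1-C2. One bond forms, O5-H8. The hydrogen H8 leaves the methyl carbon C8 and ends on the carbonyl oxygen O5. Now look at what remains. C8-O1 rises to a double bond, which gives `C=O`. C2-C6 rises to a double bond, and C6-O5 drops to a single bond, which gives `C=CO`. Written out whole, the step is `[CH3:8][O:1][CH2:2][CH:6]=[O:5]>>[O:1]=[CH2:8].[OH:5][CH:6]=[CH2:2]`.

Trace the reacting atoms round: H8, C8, O1, C2, C6, O5, and back to H8. At the saddle point these atoms form a ring of six.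

The drawing tells us which bonds change, but it carries no energy. So the questions stay open. How high is the barrier at the level that found the geometries? What do the other levels give for it? How does the reaction energy come out at each of them?

One convention comes ahead of any number: the level is B3LYP-D3(BJ)/def2-SVP in the gas phase and the energies are given in electronic energy, unless something else is named; a barrier is counted from the minimum at the reactant end of the path. The saddle point and the minima on both sides were optimised there, and every other level is a single point on those structures.

For the barrier, keeping the structures of the saddle point and of the minima on both sides as B3LYP-D3(BJ)/def2-SVP gave them, the barrier in electronic energy above the minimum at the reactant end of the path in the gas phase is 54.6 kcal/mol at B3LYP-D3(BJ)/def2-SVP, 55.3 kcal/mol at B3LYP/def2-SVP and 62.2 kcal/mol at ωB97M-V/def2-TZVP.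

The reaction energies get a paragraph of their own. The geometry's own level yields a reaction energy of 9.0 kcal/mol in electronic energy between the minima at the two ends of the path at B3LYP-D3(BJ)/def2-SVP in the gas phase. With the dispersion term left out, the calculation finds a reaction energy of 8.5 kcal/mol in electronic energy between the minima at the two ends of the path at B3LYP/def2-SVP//B3LYP-D3(BJ)/def2-SVP in the gas phase. The remaining level returns a reaction energy of 9.7 kcal/mol in electronic energy between the minima at the two ends of the path at ωB97M-V/def2-TZVP//B3LYP-D3(BJ)/def2-SVP in the gas phase.

Now the shifts of the barrier against the geometry's own level, in the same order of levels. As for the dispersion term, at B3LYP-D3(BJ)/def2-SVP, in electronic energy, the D3(BJ) dispersion term moves the barrier, counted from the minimum at the reactant end of the path, by 0.8 kcal/mol, which counts as about the same. As for the remaining level, in electronic energy in the gas phase, the change from B3LYP-D3(BJ)/def2-SVP to ωB97M-V/def2-TZVP//B3LYP-D3(BJ)/def2-SVP raises the barrier, counted from the minimum at the reactant end of the path, by 7.7 kcal/mol.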